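`CC[C@@:5]1(c2c(F)c(F)c(F)c(F)c2F)[CH2:9][C:8](=O)[O:4]1>>CC[C:5](c1c(F)c(F)c(F)c(F)c1F)=[O:4].O=[C:8]=[CH2:9]`

`CC[C@@:5]1(c2cc(F)cc(F)c2)[CH2:9][C:8](=O)[O:4]1>>CC[C:5](c1cc(F)cc(F)c1)=[O:4].O=[C:8]=[CH2:9]`

The pair shown is made of two reactions of a single class: each time, from left to right as drawn, a [2+2] cycloreversion of a beta-lactone to a ketene and a carbonyl compound.

The two structures differ in a single place: the aromatic ring on C5. In the pentafluorophenyl member that ring carries fluorine on all five of its free positions. In the 3,5-difluorophenyl member fluorine stands on the two ring carbons meta to C5, and hydrogen stands on the other three.

On the left-hand side of each reaction stands one molecule, built around a four-membered ring of C5, C9, C8 and O4. C5 bears an ethyl group as well as the aromatic ring, C9 is a methylene carbon, and C8 carries a carbonyl oxygen outside the ring. On the right-hand side stand two molecules. One is a ketone that holds C5 and O4, with the ethyl group and the aromatic ring. The other is ketene, which holds C9, C8 and the carbonyl oxygen.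

The same bonds change in both reactions. C9-C5 breaks and O4-C8 breaks, so the four-membered ring is gone. C5-O4 rises to a double bond, and C9-C8 rises to a double bond.

The aromatic ring is bonded to C5 on both sides, so the changed group sits directly on an atom whose bonds change: a carbon of the four-membered ring on the left, the carbonyl carbon of the ketone on the right.

The level B3LYP-D3(BJ)/def2-SVP and the gas phase are common to the four reaction energies; for both members the reaction energy is taken between the separate, relaxed molecules of the two sides, right-hand side less left-hand side; structures are not part of the comparison: reactants and products are those of B3LYP-D3(BJ)/def2-SVP, and so are the harmonic frequencies; reaction energies are ranked with their signs, the more negative being the lower, and not ranked at 1.0 kcal/mol or less apart; each free energy is that of ideal gases at 1 atm and 298.15 K; one molecule ends as two in both reactions: translation and rotation are gained at the cost of vibration, a gain of entropy that the free energy counts and the electronic energy does not.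

In electronic energy the pentafluorophenyl member shows a reaction energy of 28.8 kcal/mol, the 3,5-difluorophenyl member one of 26.3 kcal/mol: a difference of 2.5 kcal/mol, and the 3,5-difluorophenyl member lies lower.

In free energy, 10.5 kcal/mol is computed as the reaction energy of the pentafluorophenyl member, 9.1 kcal/mol as that of the 3,5-difluorophenyl member, so that the 3,5-difluorophenyl member lies 1.4 kcal/mol lower.

The difference, the 3,5-difluorophenyl member's reaction energy less the pentafluorophenyl member's, is what a formal exchange would cost or give: the 3,5-difluorophenyl member's reaction forwards together with the pentafluorophenyl member's backwards.

On going from electronic energy to free energy the reaction energy of the pentafluorophenyl member shifts by -18.3 kcal/mol, the one of the 3,5-difluorophenyl member by -17.2 kcal/mol; that takes the difference from -2.5 kcal/mol to -1.4 kcal/mol: a change of 1.1 kcal/mol.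

In this class, where 170 pairs of 138 reactions are counted, a pair's difference changes by a median of 0.6 kcal/mol, against 17.6 kcal/mol for a reaction energy alone, both as sizes; in eight pairs out of ten the change is 1.1 kcal/mol or less; for the 136 pairs that can be ranked in electronic energy, the ranking in free energy is the same in 124, reversed in none and too close to call in 12; this pair was itself counted for the class.

Given a further pair from this class, the difference in electronic energy is kept as the estimate in free energy, with 1.1 kcal/mol either way covering eight cases out of ten; the ranking is kept in 124 of 136 ranked pairs; a difference changes by 0.6 kcal/mol in the median, a reaction energy on its own shifts by 17.6 kcal/mol: at least twice as much; the 1.1 kcal/mol reflects how the differences scatter, not how accurate the harmonic treatment is.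

The rule, applied to this pair, misses by 1.1 kcal/mol, within the 1.1 kcal/mol allowed; in electronic energy as in free energy, the lower reaction energy belongs to the 3,5-difluorophenyl member.

How often such an estimate holds was counted on some computed cases of the class; for further cases it may hold less often.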